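`COC(OC)[C:4]#[N+:8][S-:7].C[C:9]#[C:1]C(F)(F)F>>COC(OC)[c:4]1[n:8][s:7][c:9](C)[c:1]1C(F)(F)F`

`Fc1c(F)c(F)c([C:4]#[N+:8][S-:7])c(F)c1F.C[C:9]#[C:1]C(F)(F)F>>C[c:9]1[s:7][n:8][c:4](-c2c(F)c(F)c(F)c(F)c2F)[c:1]1C(F)(F)F`

Each of the two reactions drawn here, read from left to right, is a 1,3-dipolar cycloaddition of a nitrile sulfide to an alkyne.

One swap separates the dimethoxymethyl member from the pentafluorophenyl member: the group on C4. In the dimethoxymethyl member, C4 is bonded to a carbon carrying one hydrogen and two methoxy groups. In the pentafluorophenyl member, C4 is bonded to a benzene ring with fluorine on each of its five remaining ring carbons. The rest of the nitrile sulfide reads the same in both: C4 is triple-bonded to N8, which has the formal plus charge, and N8 is singly bonded to S7, which has the formal minus charge. The alkyne partner is the same molecule in both: C1 and C9 are joined by a triple bond, with a trifluoromethyl group on C1 and a methyl group on C9. Two bonds form in each reaction: C4-C1 and S7-C9. None breaks. C4-N8 and C1-C9, both drawn triple in the reactants, end up as bonds of the new ring. Note for later: the changed group sits directly on C4, the reacting atom that takes on the new bond to C1. Each product is an isothiazole, a five-membered ring running C4, N8, S7, C9, C1 and back to C4. It carries the changed group on C4, the trifluoromethyl group on C1 and the methyl group on C9.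

Gaps of 1.0 kcal/mol or less are left uncalled; every barrier below is computed at B3LYP-D3(BJ)/def2-SVP in the gas phase; each structure is optimised at B3LYP-D3(BJ)/def2-SVP, and the harmonic frequencies are computed on it at the same level; for either member a barrier is the height above the separated molecules; 298.15 K and 1 atm, ideal gas, are the conditions of the free energies; two freely moving molecules have become one body at the saddle point, which trades translation and rotation for vibration, and the free energy counts this trade where the electronic energy does not.

For the dimethoxymethyl member the barrier in electronic energy is 2.3 kcal/mol, for the pentafluorophenyl member it is 3.6 kcal/mol: the two lie 1.3 kcal/mol apart, and the dimethoxymethyl member has the lower barrier.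

The dimethoxymethyl member comes to a barrier of 16.8 kcal/mol in free energy, the pentafluorophenyl member to one of 16.7 kcal/mol: the two lie 0.1 kcal/mol apart, too close to call.

The barriers move by +14.5 kcal/mol for the dimethoxymethyl member and by +13.1 kcal/mol for the pentafluorophenyl member between electronic energy and free energy; with its sign, as the pentafluorophenyl member's barrier less the dimethoxymethyl member's, the gap reads +1.3 kcal/mol and then -0.1 kcal/mol: a move of 1.4 kcal/mol.

Among 343 counted pairs that 273 reactions of the class form, the median size of a barrier's move is 11.8 kcal/mol, that of a gap's move 0.4 kcal/mol; 1.0 kcal/mol or less is the move of eight gaps in ten; counted over the 116 pairs whose gap is called in electronic energy: the same order in free energy in 84, the other order in none, too close to call in 32; this pair is one of those counted.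

Where a further pair of the class comes in, the estimate of the gap in free energy is the gap in electronic energy, to within 1.0 kcal/mol in eight cases of ten; against a gap's 0.4 kcal/mol, a barrier's own median move is 11.8 kcal/mol: twice as much or more; what is counted is what the change of the kind of energy does to a pair's gap, not the error of the harmonic treatment.

This pair's gap moves by 1.4 kcal/mol, beyond the allowance of 1.0 kcal/mol; and the order that is called in electronic energy cannot be called in free energy.

How often such an estimate holds was counted on some computed cases of the class; for further cases it may hold less often.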